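`C/[C:7](=[CH:3]/[C:1](C1OCCO1)=[O:5])[O:4][CH:6]=O`

Look at what sits around the reacting atoms before you think about anything else. C7 carries a methyl group and the oxygen O4. O4 in turn carries a formyl group, and the carbon of that formyl group is C6. C1, at the other end, carries the carbonyl oxygen O5 and a ring. That ring has five atoms, two of them oxygens, and it is attached through the carbon between those two oxygens. C3 bears one hydrogen and links C7 to C1. So you have a chain of five atoms, O4, C7, C3, C1 and O5, with the formyl group on one end of it.

Here is the step as drawn: `C/[C:7](=[CH:3]/[C:1](C1OCCO1)=[O:5])[O:4][CH:6]=O>>C[C:7](/[CH:3]=[C:1](/C1OCCO1)[O:5][CH:6]=O)=[O:4]`. As drawn, from left to right, this step is a 1,5-shift of an acyl group between the two oxygens of an enol ester of a 1,3-dicarbonyl compound.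

What has to change? Compare the two sides. The formyl group stands on O4 on the left and on O5 on the right. O5-C6 forms and O4-C6 breaks. In the chain, C7-O4 rises to a double bond, C3-C7 drops to a single bond, C1-C3 rises to a double bond and O5-C1 drops to a single bond. The formyl group keeps its own carbon-oxygen double bond and its hydrogen throughout.

What should you expect from the structures alone? The forecaster reasoned that O5 would attack C6 and that the double bonds would simply shift along the chain. It argued that no charge would need to build anywhere. It judged C6 electrophilic enough for a neutral carbonyl oxygen to add. The forecaster pictured C6 bridging the two oxygens in one cyclic arrangement. It expected the two partial bonds at C6 to be of similar length, and it expected neither bond to change clearly ahead of the other. The forecaster concluded that the path would run in one continuous stage. The methyl group and the ring were expected to perturb the chain only weakly, so the transition state should sit midway along the path. The forecaster reasoned that the cost would lie in the bridging geometry that C6 would have to reach, and that this geometry would set the barrier.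

Now walk the path with me. Two conventions come along on the walk. The first: energies are given in electronic energy at B3LYP-D3(BJ)/def2-SVP in the gas phase, unless something else is named, and a barrier is counted from the minimum at the reactant end of the path. The second: the charges are IAO charges and the bond orders are of Wiberg's kind, in the IAO basis.

Begin on the reactant side, and look at what connects C6 to its two oxygens. At 2% of the stretch of the path in which the bonds change the electronic energy at B3LYP-D3(BJ)/def2-SVP in the gas phase is 1.8 kcal/mol above the minimum at the reactant end of the path, with O5-C6 at 2.37 Å (bond order 0.06), O4-C6 at 1.39 Å (0.96).

Where is the top of the climb? The transition state lies at 49% of the stretch of the path in which the bonds change. How high does it stand? The calculation gives an 11.4 kcal/mol barrier in electronic energy above the minimum at the reactant end of the path at B3LYP-D3(BJ)/def2-SVP in the gas phase. Beside it stands a 12.6 kcal/mol barrier in electronic energy above the minimum at the reactant end of the path at ωB97M-V/def2-TZVP//B3LYP-D3(BJ)/def2-SVP in the gas phase. The blind forecast of 30.0 kcal/mol for the barrier in electronic energy above the minimum at the reactant end of the path at B3LYP-D3(BJ)/def2-SVP in the gas phase was 18.6 kcal/mol too high.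

And what of the position of that saddle point? The blind forecast that the transition state would be central holds: judged by how far the bond changes have come, the transition state is central.

Do O5-C6 and O4-C6 change together or one after the other? O5-C6 and O4-C6 are about equally far along at the transition state. Along the stretch, O5-C6 reaches half of its change at 48% of the stretch of the path in which the bonds change, and O4-C6 reaches half of its change at 50% of that stretch. On the sequence, the blind forecast that the two bonds would change together along the path is left without a verdict here. As for the shape of the profile, the forecast that the path would run in one stage holds: the path has a single stage.

Now go on, past the transition state. Look once more at C6 and its two oxygens. At 98% of the stretch of the path in which the bonds change the electronic energy at B3LYP-D3(BJ)/def2-SVP in the gas phase is 1.0 kcal/mol above the minimum at the reactant end of the path, with O5-C6 at 1.39 Å (bond order 0.96), O4-C6 at 2.41 Å (0.06). The point at 98% of that stretch is not the path's end: its energy stands 3.2 kcal/mol above the minimum at the product end of the path. The step has a reaction energy of -2.2 kcal/mol in electronic energy between the minima at the two ends of the path at B3LYP-D3(BJ)/def2-SVP in the gas phase.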